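Bonds to make and break, reading `CC(C)C[C:9](/[CH:7]=[N:8]/C)=[C:6](\C)[CH3:2]>>CC(C)C/[C:9](=[CH:7]/[NH:8]C)[C:6](C)=[CH2:2]`: H2-N8 is new on the product side, and H2-C2 is gone. As drawn, from left to right, this step is a [1,5] sigmatropic shift of hydrogen from a methyl group, cis to the imine carbon and facing the lone pair of nitrogen, to the nitrogen of a 1-azadiene, giving a dienamine.

On the reactant side sits an imine: C7 is double-bonded to N8, and N8 carries a methyl group and no hydrogen. C7 connects through a single bond to C9, and C9 is double-bonded to C6. C9 bears an isobutyl group. C6 bears two methyl groups, and C2 is the carbon of one of them, holding H2 and two other hydrogens.

On the product side sits the dienamine, one molecule again and an isomer of the imine. N8 is now a secondary amine nitrogen, holding the former H2, its methyl group and C7. C2 is a methylene end with two hydrogens, and the other methyl group stays on C6.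

The drawing also changes among the heavy atoms. C2-C6 rises to a double bond. C9-C7 rises to a double bond. C6-C9 drops to a single bond. C7-N8 drops to a single bond.

A reaction energy here is the product side's energy less the reactant side's, taken between the reactant and the product, each at its lowest located minimum; throughout this class one molecule becomes another; geometries, harmonic frequencies and energies are all computed at B3LYP-D3(BJ)/def2-SVP in the gas phase; each species counts as an ideal gas at 1 atm, 298.15 K. This step's reaction energy: 4.6 kcal/mol in electronic energy, 5.4 kcal/mol in free energy; the correction is +0.8 kcal/mol. By itself the entropy term is +0.4 kcal/mol: no molecule is gained or lost, so little free motion is traded for vibration or back; beside the entropy term stands +0.4 kcal/mol of zero-point energy and thermal enthalpy. Class aside, over 14,077 computed steps in which one molecule becomes another, none larger than 26 non-hydrogen atoms, the corrections centre on a median of 0.0 kcal/mol, with four in five between -1.7 kcal/mol and +2.8 kcal/mol; without a class to go by, the estimate is the electronic reaction energy itself, give or take 2.8 kcal/mol. Counting this class alone, 71 steps give a median correction of +1.2 kcal/mol, four in five between +0.7 kcal/mol and +2.0 kcal/mol; this step's own correction lies inside that range. For a further step of the class: add 1.2 kcal/mol to its electronic reaction energy to obtain the one in free energy; margin 0.8 kcal/mol (how far that range reaches from its median); it is the correction's spread that the margin measures: how accurate the reaction energy is at this level is another matter. On this step the coarser rule adds nothing: 4.6 kcal/mol against 5.4 kcal/mol computed, 0.8 kcal/mol apart, inside the coarser rule's margin of 2.8 kcal/mol. By the class's median, 4.6 kcal/mol plus 1.2 kcal/mol, the estimate for this step is 5.8 kcal/mol: a gap of 0.4 kcal/mol to the computed 5.4 kcal/mol, inside the class's margin of 0.8 kcal/mol; here the class's rule comes nearer.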